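Notes to self on a fork. Both channels share one pair of reactants: `[CH2:2]=[C:6]=[C:5]=C`, a chain of four carbons joined by three double bonds in a row, and `C[C:3]([NH2:9])=O`, an amide. Both also share the core of the change: the carbon-nitrogen bond C3-N9 breaks, C3 forms a new bond to C6, one of the two inner carbons of the chain, and N9 forms a new bond to a neighbour of C6. In each channel the reacting atoms form a ring of four atoms at the transition state.

The fork is which neighbour of C6 takes the nitrogen. Channel 1 is `C=[C:6]=[C:5]=C.C[C:3](=O)[NH2:9]>>C=[C:6]([C:5](=C)[NH2:9])[C:3](C)=O`. Here N9 forms its new bond to C5, the other inner carbon, and C5-C6 drops to a single bond. In the product C5 carries the amino group and C6 the acetyl group, and each keeps a double bond to a methylene end. Channel 2 is `C=C=[C:6]=[CH2:2].C[C:3](=O)[NH2:9]>>C=C=[C:6]([C:3](C)=O)[CH2:2][NH2:9]`. Here N9 forms its new bond to C2, the methylene end on C6, and C2-C6 drops to a single bond. In the product C2 is a methylene group bearing the amino group, C6 carries the acetyl group, and the remaining chain keeps two double bonds in a row. Both products have C3 bonded to C6; they differ in where the nitrogen sits, on an inner carbon of the chain or on a terminal one.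

By bond order is meant the Wiberg bond order in the IAO basis, at B3LYP-D3(BJ)/def2-SVP on the data set's geometries. What is open? How far have the two forming bonds and the breaking bond come at each saddle point? Does the choice of carbon for the nitrogen change the height of the barrier, and in which direction? How do the two products compare in energy?

The four atoms of the ring in channel 1 are C3, C6, C5 and N9. The optimised saddle point has 1.80 Å for C3-C6 and 2.13 Å for N9-C5 and 1.54 Å for C3-N9 at the transition state of channel 1. In channel 2 the ring holds C3, C6, C2 and N9. Its optimised saddle point has 2.35 Å for C3-C6 and 1.81 Å for N9-C2 and 1.54 Å for C3-N9 at the transition state of channel 2.

Now the heights, with the convention noted once: energies are given in electronic energy at B3LYP-D3/TZVP in the gas phase, unless something else is named, and a barrier is counted from the separate reactants, each as the data set optimised it on its own. The energies are the RGD1 data set's own, at B3LYP-D3/TZVP; the set assigned each saddle point to its reaction with a trained classifier and reports no path followed from any of them at a DFT level; bond orders and charges are ours, at B3LYP-D3(BJ)/def2-SVP on the data set's geometries. For the two saddle points, the barrier in electronic energy at B3LYP-D3/TZVP in the gas phase (above the separate reactants, each as the data set optimised it on its own) on channel 1, 53.7 kcal/mol, and that on channel 2, 52.7 kcal/mol, are about the same. Put as one gap, the barrier in electronic energy at B3LYP-D3/TZVP in the gas phase (above the separate reactants, each as the data set optimised it on its own) of channel 2 and that of channel 1 lie 1.0 kcal/mol apart, which counts as about the same. On a verdict: channel 2 and channel 1 lie too close to name a winner. Next, the two products: the reaction energy in electronic energy at B3LYP-D3/TZVP in the gas phase (between the molecules of the two sides, each as the data set optimised it on its own) on channel 1, -26.9 kcal/mol, is lower than that on channel 2, -14.0 kcal/mol.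

What sets the two saddle points apart? Take the new carbon-carbon bond that both channels form: C3-C6 at the transition state of channel 2, 2.35 Å, is longer than that bond at the transition state of channel 1, 1.80 Å. And the two bonds at the nitrogen? C3-N9 at the transition state of channel 1, 1.54 Å, is shorter than N9-C5, 2.13 Å, and N9-C2 at the transition state of channel 2, 1.81 Å, is longer than C3-N9, 1.54 Å.

How far has each bond come in channel 1? At the transition state of channel 1, C3-C6 is further along than N9-C5. At the transition state of channel 1, C3-N9 is less advanced than C3-C6. At the transition state of channel 1, C3-N9 and N9-C5 are about equally far along. And in channel 2? At the transition state of channel 2, C3-C6 is less advanced than N9-C2, and at the transition state of channel 2, C3-N9 is less advanced than N9-C2.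

How evenly are the changes spread over the bonds at each saddle point? The synchronicity at the transition state of channel 1, 0.78, is larger than that at the transition state of channel 2, 0.69. Set beside each other once more, the two channels are about the same in the C3-N9 distance and the mean share of their change in bond order that the three forming and breaking bonds have made, all at the transition state. On the place of both saddle points between reactants and product: the transition state is early in both channels.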